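`[CuH:3]<-1(<-[C]2N(C=CN2c2c(C)cccc2C)c2c(C)cccc2C)<-[CH2:1]=[CH:2]1CN([C@H]1CCC(c2c1cccc2)=O)C1CCCC1`

The organic partner is a tertiary amine with an allyl arm, and it sits on copper, Cu3, through the alkene carbons C1 and C2. C1 is the end carbon and C2 the inner one, and the arm runs from C2 through a methylene group to the nitrogen. That nitrogen also carries a cyclopentyl group and a bicyclic ketone, a benzene ring fused to a cyclic ketone. Here is the whole step: `[CuH:3]<-1(<-[C]2N(C=CN2c2c(C)cccc2C)c2c(C)cccc2C)<-[CH2:1]=[CH:2]1CN([C@H]1CCC(c2c1cccc2)=O)C1CCCC1>>[Cu:3](<-[C]1N(C=CN1c1c(C)cccc1C)c1c(cccc1C)C)[CH2:1][CH2:2]CN([C@H]1CCC(c2ccccc21)=O)C1CCCC1`

Arrows mark atoms through which ligands lend electrons to the metal, and neighbouring carbons with arrows are held side-on as one unit. Reading the start, copper also holds H3, the atom that moves. The ligands on Cu3 at the start include a dixylyl imidazolylidene carbene. That carbene carbon stays on Cu3 through the whole step, and the amine and the ketone stay as drawn. The step is the shift of a hydride from copper to the inner carbon of a bound alkene. As the drawing has it, C2-H3 forms while Cu3-H3 and Cu3-C2 break. At the end, Cu3 is bonded to C1 and to the carbene carbon, C2 has become a methylene group, and C2-C1 is a single bond.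

The drawing leaves a few things open. Which way round does the alkene add across copper and hydrogen? The direction of addition was fixed by the drawing and not chosen by the calculation, and the direction with Cu3 on C2 is not told here. Could the ketone take H3 before the alkene does? Whether the hydride would take another group of the molecule first was not examined. Which spin state applies? The complex was computed as a singlet throughout.

Behind both geometries and energies stands OrbMol v2, which is a neural network potential; it was trained to reproduce ωB97M-V/def2-TZVPD, and a small network, taught at that level on copper hydride insertions that leave copper on the inner carbon and on like steps at other metals, but on none that leave copper on the end carbon, corrected both geometries and energies.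

What has H3 done by the saddle point? C2-H3 stands at 1.59 Å at the saddle point. Cu3-H3 passes from 1.57 Å at the start to 1.62 Å at the saddle point, and Cu3-C2 is 2.05 Å both at the start and at the transition state. What happens to the alkene bond meanwhile? C2-C1 runs from 1.38 Å at the start to 1.45 Å at the saddle. Bond lengths at the end are left out, as too few were checked.

Now the energies.

The measure is gas-phase electronic energy, from the starting form. This step has a 15.5 kcal/mol barrier. The path started from one initial conformer. Counted from the start, the final form is 17.3 kcal/mol lower, and the final form faces an activation barrier of 32.8 kcal/mol for the way back. The electronic energies include no zero-point energy, while a hydrogen moves in this step.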